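Which bonds have to be made and broken in `C[c:11]1[n:5][cH:6][cH:10][n:7][n:4]1.C/[CH:9]=[CH:2]/C(F)(F)F>>C[C@:11]12[N:5]=[CH:6][C@H:10]([N:7]=[N:4]1)[C@@H:2](C(F)(F)F)[C@@H:9]2C`: C11-C9, C10-C2, and which others?

The step drawn here, read from left to right, is a Diels-Alder reaction of an azine with an alkene.

What are the two molecules? The azine is a six-membered ring of three nitrogens and three carbons, with one methyl group on it. Its atoms stand in the order C11, N5, C6, C10, N7, N4, and N4 closes back onto C11. The alkene has C9 and C2 as the two carbons of its double bond.

What is new on the product side? C11-C9 forms at one end of the alkene, and C10-C2 forms at the other. No connection between two atoms is lost.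

What becomes of the bonds already present? C9-C2 drops to a single bond. N4-N7 rises to a double bond, and N5-C6 rises to a double bond. C11-N4, C11-N5, N7-C10 and C6-C10 each drop to a single bond.

What is the product? It is a bicyclic molecule with C11 and C10 as bridgeheads, joined by three bridges of two atoms each: N5 and C6, N4 and N7, C9 and C2.

What sits at the reacting atoms? C11 carries the methyl group of the ring, and C10 a hydrogen. C9 carries a methyl group and a hydrogen, and C2 a trifluoromethyl group and a hydrogen.

One set of geometries, optimised at B3LYP-D3(BJ)/def2-SVP, serves both levels; the comparison is of electronic energies in the gas phase; by reaction energy is meant the difference between the separate, relaxed molecules of the two sides. This step's reaction energy is -15.4 kcal/mol at M06-2X/def2-TZVP and -18.4 kcal/mol at ωB97M-V/def2-TZVP, a shift of -3.0 kcal/mol. In this class, with 586 steps counted, the shift has a median of -3.1 kcal/mol, eight of ten from -3.7 kcal/mol to -2.6 kcal/mol; this step is among those counted and lies inside that span. For a further step in this class, take 3.1 kcal/mol off the value at M06-2X/def2-TZVP, and the result estimates its reaction energy at ωB97M-V/def2-TZVP, usually to within 0.6 kcal/mol (how far the span above reaches from its median); it is the shift's spread that the margin measures: how near either level comes to the true value is another matter. This step by the rule: -15.4 kcal/mol less 3.1 kcal/mol comes to -18.5 kcal/mol; at ωB97M-V/def2-TZVP the calculation gives -18.4 kcal/mol; 0.1 kcal/mol apart, inside the margin.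

How often such an estimate holds was counted on some computed cases of the class; for further cases it may hold less often.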